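The forecaster reasoned from the drawn step `Cl[C:8]#[N+:5][N-:6]c1ccccc1.CCOC[C:3]#[CH:7]>>CCOC[c:3]1[c:8](Cl)[n:5][n:6](-c2ccccc2)[cH:7]1` that C8 would be the more nucleophilic and better-bonding end of the dipole. The step drawn here, read from left to right, is a 1,3-dipolar cycloaddition of a nitrile imine to an alkyne. Partner A is `Cl[C:8]#[N+:5][N-:6]c1ccccc1`, which bears N5, N6 and C8, and partner B is `[CH:7]#[C:3]COCC`, which bears C3 and C7.

What can be read from the drawing alone? C8 carries the chlorine and N6 carries the phenyl group. C3 carries the ethoxymethyl group and C7 carries its hydrogen. Two bonds form, C8-C3 and N6-C7, and the five atoms C3, C7, N6, N5 and C8 end up in one ring. That leaves three questions open: how long the two new bonds are at the saddle point, how high the saddle point stands, and what the transition state looks like. The drawing answers none of them, so each has to be estimated before it can be checked.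

Since C8 should bond better, the forecaster expected C8-C3 to be the shorter forming bond at the saddle point and N6-C7 to be noticeably longer. On the height, the forecaster reasoned that a dipole of this type should be quite reactive. It thought that C8 on C3 with N6 on C7 would be the electronically less favoured pairing. The forecaster expected that pairing to raise the barrier. It argued that the chlorine on C8 should keep the dipole reactive. The forecaster concluded with one figure for the barrier, counted from the complex of the two molecules. On the look of the transition state, the forecaster pictured both forming bonds still beyond bonded length. It pictured the dipole bending already and the alkyne starting to bend. It concluded that the transition state would be central.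

Now to the checking, and the geometry has to come before anything else. Where do the atoms stand at the saddle point? The optimised structure has C8-C3 measuring 2.38 Å at the transition state. The forecast of 2.25 Å for C8-C3 was 0.13 Å too short, which counts as a hit. Turning to the nitrogen end of the new ring, the structure has N6-C7 measuring 2.49 Å. The forecast of 2.45 Å for N6-C7 was 0.04 Å too short, which counts as a hit. What do those two contacts become once the ring exists? The path delivers C8-C3 measuring 1.42 Å at the product end of the path and N6-C7 measuring 1.37 Å.

Energies need a convention before they mean anything: barriers are counted from the complex of the two partners; unless something else is named they are given in free energy (low modes after Grimme, 1 M), in the gas phase, at B3LYP-D3(BJ)/def2-TZVP//B3LYP-D3(BJ)/def2-SVP. Which pairing of frontier orbitals lies closer in energy? The gap from the HOMO of partner A to the LUMO of partner B at B3LYP-D3(BJ)/def2-SVP, 6.7 eV, is larger than the gap from the HOMO of partner B to the LUMO of partner A at B3LYP-D3(BJ)/def2-SVP, 4.8 eV. What does it cost to bring each molecule into shape for the saddle point? The electronic distortion energy of partner A at B3LYP-D3(BJ)/def2-SVP in the gas phase, 7.0 kcal/mol, is larger than that of partner B, 4.2 kcal/mol. And what do the two distorted molecules offer each other in return? The calculation finds an electronic interaction energy of -10.1 kcal/mol between the two distorted partners at the transition state at B3LYP-D3(BJ)/def2-SVP in the gas phase. How much is at stake over the whole step? It comes to a -94.2 kcal/mol reaction energy in free energy (low modes after Grimme, 1 M) between the minima at the two ends of the path at B3LYP-D3(BJ)/def2-TZVP//B3LYP-D3(BJ)/def2-SVP in the gas phase. That still leaves the height itself, and a sceptic will ask whether one functional can be trusted with it. On the geometries optimised at B3LYP-D3(BJ)/def2-SVP, the saddle point's and those of the minima on both sides, the barrier in free energy (low modes after Grimme, 1 M) above the complex of the two partners in the gas phase comes to 7.8 kcal/mol at B3LYP-D3(BJ)/def2-SVP, 10.3 kcal/mol at M06-2X/6-311+G(d,p), 11.0 kcal/mol at M06-2X/def2-TZVP, 11.0 kcal/mol at ωB97X-D/6-311+G(d,p) and 8.5 kcal/mol at B3LYP-D3(BJ)/def2-TZVP. The blind forecast of 19.0 kcal/mol for the barrier in free energy (low modes after Grimme, 1 M) above the complex of the two partners at B3LYP-D3(BJ)/def2-TZVP//B3LYP-D3(BJ)/def2-SVP in the gas phase was 10.5 kcal/mol too high.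

The last question is how far the bonds have come at that saddle point, and lengths alone cannot answer it. For this part, charges are IAO charges and bond orders are Wiberg bond orders in the IAO basis, at B3LYP-D3(BJ)/def2-SVP. The bond order of C8-C3 at the transition state, 0.18, and that of N6-C7, 0.15, are about the same. The bonds of the old framework stand at N5-N6 with a bond order of 1.44 at the transition state, C8-N5 with a bond order of 2.00 and C3-C7 with a bond order of 2.67. Set against the whole path, C8-C3 has made 14% of its change in bond order. Likewise, N6-C7 has made 12% of its change in bond order. On average the two forming bonds stand at 13% of their change in bond order, and the calculation adds a synchronicity of 0.91 at the transition state. As for the place of the saddle point on the path, the blind forecast that the transition state would be central does not hold: the transition state is early.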